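`C[C:5](=[O:7])[CH:4]=[C:8]=[O:9].C[C:6]#[CH:2]>>C[c:5]1[o:7][cH:2][c:6](C)[c:8](=[O:9])[cH:4]1`

`C[C:5](=[O:7])[CH:4]=[C:8]=[O:9].FC(F)(F)[C:6]#[CH:2]>>C[c:5]1[o:7][cH:2][c:6](C(F)(F)F)[c:8](=[O:9])[cH:4]1`

Read from left to right, both reactions drawn here are of one class: each is a [4+2] cycloaddition of an alpha-oxoketene with an alkyne to a 4H-pyran-4-one.

The single change between the two structures lies in the alkyne: the group on C6 is a methyl group in the methyl member and a trifluoromethyl group in the trifluoromethyl member. Both members start from the same alpha-oxoketene, `C[C:5](=[O:7])[CH:4]=[C:8]=[O:9]`. In this molecule, C5 carries a methyl group and the carbonyl oxygen O7, and it is joined through C4, which bears one hydrogen, to the ketene carbon C8, which also carries O9. In each alkyne, C2 is the terminal carbon, with one hydrogen, and C6 is the internal carbon. Two bonds form in each reaction: O7-C2 joins the carbonyl oxygen to the terminal alkyne carbon, and C8-C6 joins the ketene carbon to the internal alkyne carbon. As drawn, no bond breaks. O7-C5 drops to a single bond, C4-C8 drops to a single bond, C5-C4 rises to a double bond, and the C2-C6 triple bond drops to a double bond. The changed group sits directly on a reacting atom, C6. The products are `C[c:5]1[cH:4][c:8](=[O:9])[c:6](C)[cH:2][o:7]1` for the methyl member and `C[c:5]1[cH:4][c:8](=[O:9])[c:6](C(F)(F)F)[cH:2][o:7]1` for the trifluoromethyl member, each with a six-membered ring of O7, C2, C6, C8, C4 and C5, and with O9 as a carbonyl oxygen on C8.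

Every barrier below is an electronic energy in the gas phase; no structure is optimised anew for either level: the geometries are those of B3LYP-D3(BJ)/def2-SVP; either member's barrier starts from the separated molecules; no lower barrier is named where the two lie within 1.0 kcal/mol. At B3LYP-D3(BJ)/def2-SVP one finds a barrier of 16.5 kcal/mol for the methyl member and of 13.8 kcal/mol for the trifluoromethyl member; the gap is 2.7 kcal/mol, and the lower barrier is the trifluoromethyl member's. For the methyl member the barrier at B3LYP-D3(BJ)/def2-TZVP is 20.4 kcal/mol, for the trifluoromethyl member it is 18.0 kcal/mol; the gap is 2.4 kcal/mol, and the lower barrier is the trifluoromethyl member's. The methyl member's barrier moves by +3.9 kcal/mol from B3LYP-D3(BJ)/def2-SVP to B3LYP-D3(BJ)/def2-TZVP, the trifluoromethyl member's by +4.2 kcal/mol; with its sign, as the trifluoromethyl member's barrier less the methyl member's, the gap reads -2.7 kcal/mol and then -2.4 kcal/mol: a move of 0.3 kcal/mol. Among 299 counted pairs that 216 reactions of the class form, the sizes of the moves have these medians: 3.6 kcal/mol for a barrier, 0.3 kcal/mol for a gap; for eight of ten gaps the move is 0.6 kcal/mol or less; of the 196 pairs whose gap is called at B3LYP-D3(BJ)/def2-SVP, the order at B3LYP-D3(BJ)/def2-TZVP is the same in 179, the reverse in none and too close to call in 17; the count takes in this pair too. Should a further pair of this class come up, the gap at B3LYP-D3(BJ)/def2-TZVP is estimated as the gap at B3LYP-D3(BJ)/def2-SVP, plus or minus 0.6 kcal/mol in eight cases of ten; against a gap's 0.3 kcal/mol, a barrier's own median move is 3.6 kcal/mol: twice as much or more; these numbers leave aside how near either level comes to the truth. This pair's gap moves by 0.3 kcal/mol, within the allowance of 0.6 kcal/mol; the trifluoromethyl member has the lower barrier at B3LYP-D3(BJ)/def2-SVP and at B3LYP-D3(BJ)/def2-TZVP alike: the order holds.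

How often such an estimate holds was counted on some computed cases of the class; for further cases it may hold less often.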